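`C[C@@H:7]1[CH:1]=[C:3](C(F)(F)F)[CH2:6][N:4]=[N:8]1>>C/[CH:7]=[CH:1]/[C:3](C(F)(F)F)=[CH2:6].[N:4]#[N:8]`

`C[C@@H:7]1[CH:1]=[C:3]([N+](=O)[O-])[CH2:6][N:4]=[N:8]1>>C/[CH:7]=[CH:1]/[C:3]([N+](=O)[O-])=[CH2:6].[N:4]#[N:8]`

As drawn, from left to right, either reaction is a retro-Diels-Alder loss of dinitrogen from a 3,6-dihydropyridazine to a diene.

The single change between the two: the group on C3, a trifluoromethyl group in the trifluoromethyl member and a nitro group in the nitro member. Everything else in the drawings is identical, labels included. Each reactant is a six-membered ring with two adjacent nitrogens. Going round it: C7, which carries a methyl group and is a stereocentre, then C1, C3, the methylene carbon C6, N4, N8 and back to C7. C1-C3 is the carbon-carbon double bond of the ring and N4-N8 the nitrogen-nitrogen double bond. Two bonds break, C7-N8 and C6-N4, and none forms. C1-C3 drops to a single bond, C7-C1 and C3-C6 each rise to a double bond, and N4-N8 rises to a triple bond. The changed group stays on C3, which is in neither breaking bond: C3 is directly bonded to C6, one end of C6-N4, and both its ring bonds change order. The products are dinitrogen, from N4 and N8, and an open-chain diene running C7, C1, C3, C6, with the methyl group on C7 and a methylene end at C6.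

The barriers are told in electronic energy, all of them at B3LYP-D3(BJ)/def2-SVP; the two barriers have one kind of zero: the reactant at its lowest located minimum; no structure is optimised anew in the solvent model: the geometries are the gas-phase ones; two barriers that lie 1.0 kcal/mol or less apart count as too close to call.

In the gas phase one finds a barrier of 8.7 kcal/mol for the trifluoromethyl member and of 6.6 kcal/mol for the nitro member; the nitro member's is the lower by 2.1 kcal/mol.

In a conductor-like polarizable continuum model of acetonitrile the calculation gives 10.3 kcal/mol for the trifluoromethyl member and 7.9 kcal/mol for the nitro member, a gap of 2.4 kcal/mol with the nitro member as the lower.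

From the gas phase to the conductor-like model of acetonitrile the trifluoromethyl member's barrier moves by +1.6 kcal/mol and the nitro member's by +1.3 kcal/mol: the gap (the nitro member's barrier less the trifluoromethyl member's) goes from -2.1 kcal/mol to -2.4 kcal/mol and so moves by 0.3 kcal/mol.

Across 315 counted pairs of 253 reactions in this class, a gap moves by 0.4 kcal/mol in the median where a barrier moves by 1.9 kcal/mol (sizes alone), and by 0.8 kcal/mol or less in eight pairs of ten; among the 144 pairs with a called gap in the gas phase the order is the same in the conductor-like model of acetonitrile for 124, the other way round for 1 and too close to call for 19; this pair is among those counted.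

With a further pair of the class in view, the estimate of the gap in the conductor-like model of acetonitrile is the gap in the gas phase, to within 0.8 kcal/mol in eight cases of ten; against a gap's 0.4 kcal/mol, a barrier's own median move is 1.9 kcal/mol: twice as much or more; none of these numbers says how accurate the continuum model is.

With 0.3 kcal/mol, the move of this pair's gap lies within the 0.8 kcal/mol that eight of ten keep; and the order stands: the lower barrier is the nitro member's in the gas phase and in the conductor-like model of acetonitrile.

How often such an estimate holds was counted on some computed cases of the class; for further cases it may hold less often.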